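`CC(C)[C@@H]1[C@@H](C)[C@@H:3]2[CH:4]=[N:5][C@H:7]1[N:6]=[N:1]2`

Let us put the bonds on the board. The bonds to break are C3-N1 and N6-C7, and here is the whole reaction: `CC(C)[C@@H]1[C@@H](C)[C@@H:3]2[CH:4]=[N:5][C@H:7]1[N:6]=[N:1]2>>CC(C)[C@@H]1[C@@H](C)[CH:3]=[CH:4][N:5]=[CH:7]1.[N:1]#[N:6]`. No new bond joins atoms that were apart on the left.

We have one molecule on the left and two on the right. On the left, C3 and C7 are the bridgeheads of a bicycle with three bridges between them. One bridge is N1 and N6, joined by a double bond. The second is C4 and N5, also joined by a double bond. The third is a pair of saturated carbons: the one on C3 carries the methyl group, the one on C7 carries the isopropyl group. So C3 and C7 each lose their bond to a nitrogen of the first bridge, and that bridge leaves as dinitrogen, `N#N`.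

On the right, N1-N6 is a triple bond. In the molecule that stays, C3-C4 rises to a double bond, C7-N5 rises to a double bond, and N5-C4 drops to a single bond. The ring that stays has six atoms, five carbons and one nitrogen, and the methyl and isopropyl groups remain on it.

As drawn, from left to right, this step is a retro-Diels-Alder loss of dinitrogen from the bridged adduct of an azine and an alkene or allene.

Now we walk along the path, starting from the reactant end. A word on conventions: here the level is B3LYP-D3(BJ)/def2-SVP in the gas phase, energies are told in electronic energy and a barrier is measured from the minimum at the reactant end of the path, save where something else is named. Likewise, bond orders are Wiberg bond orders in the IAO basis. In this calculation, along the path the bonds change in one stage. Our eyes stay on C3-N1 and N6-C7, the two bonds that break.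

On the climb we look at C3 and N1, and at N6 and C7: the point at 25% of the stretch of the path in which the bonds change has an electronic energy at B3LYP-D3(BJ)/def2-SVP in the gas phase of 7.5 kcal/mol above the minimum at the reactant end of the path, with 1.85 Å for C3-N1 (bond order 0.57), 1.78 Å for N6-C7 (0.61).

How high is the top of the path? The calculation puts it at a 7.6 kcal/mol barrier in electronic energy above the minimum at the reactant end of the path at B3LYP-D3(BJ)/def2-SVP in the gas phase. Beside that barrier stands a 10.8 kcal/mol barrier in electronic energy above the minimum at the reactant end of the path at ωB97M-V/def2-TZVP//B3LYP-D3(BJ)/def2-SVP in the gas phase.

Where does the transition state lie? 26% of the stretch of the path in which the bonds change lies before the transition state.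

And how does it look by the bond orders? Early or late is judged here by the bond orders: on average the two breaking bonds have come 39% of their way at the transition state (early under 40%, late over 60%), which makes it early; the place on the way, in per cent of the stretch, is a second measure.

Back to C3-N1 and N6-C7 on the far side of the transition state: the point at 98% of the stretch of the path in which the bonds change has an electronic energy at B3LYP-D3(BJ)/def2-SVP in the gas phase of 20.6 kcal/mol below the minimum at the reactant end of the path, with 2.59 Å for C3-N1 (bond order 0.05), 2.48 Å for N6-C7 (0.05).

The path goes on beyond the point at 98% of that stretch: the energy there is still 11.4 kcal/mol above the minimum at the product end of the path. The calculation gives a reaction energy of -32.0 kcal/mol in electronic energy between the minima at the two ends of the path at B3LYP-D3(BJ)/def2-SVP in the gas phase.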